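`[CH:8]#[N+:2][CH2-:1].C[C@@H](F)[CH:7]=[O:4]`

Two bonds have to be made in this step, C8-C7 and C1-O4, and you can read both off the reaction as drawn: `[CH:8]#[N+:2][CH2-:1].C[C@@H](F)[CH:7]=[O:4]>>C[C@@H](F)[C@H:7]1[CH:8]=[N:2][CH2:1][O:4]1`. Take the left-hand partner, `[CH:8]#[N+:2][CH2-:1]`. It is a chain of three heavy atoms, C8, N2 and C1, with C8 triple-bonded to N2, a formal plus charge on N2 and a formal minus charge on C1. Now take the right-hand partner, `C[C@@H](F)[CH:7]=[O:4]`. You see the carbonyl group there, with C7 double-bonded to O4. Next to C7 stands a carbon bearing fluorine, a methyl group and a hydrogen, and that carbon takes no part in the bonds that change. C8 ends up joined to C7, and C1 ends up joined to O4. No bond breaks as drawn, but C7-O4 drops to a single bond and C8-N2 drops to a double bond. The product `C[C@@H](F)[C@H:7]1[CH:8]=[N:2][CH2:1][O:4]1` has a five-membered ring with one nitrogen and one oxygen in it. Walk around that ring yourself: C7, C8, N2, C1, O4, and back to C7.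

As drawn, from left to right, this step is a 1,3-dipolar cycloaddition of a nitrile ylide to a carbonyl group.

Several things stay open, and we will ask about them one at a time as we walk from the reactant end of the path to the product end. You need two conventions for that walk. A word on the energies: unless something else is named, barriers are counted from the complex of the two partners and given in electronic energy, in the gas phase, at B3LYP-D3(BJ)/def2-SVP. And a word on the bonds: by bond order is meant the Wiberg bond order in the IAO basis, by charge the IAO charge.

Now watch the atom pairs C8, C7 and C1, O4: once 1% of the stretch of the path in which the bonds change lies behind, the electronic energy at B3LYP-D3(BJ)/def2-SVP in the gas phase has come to 0.6 kcal/mol above the complex of the two partners; C8-C7 measures 2.45 Å (bond order 0.15), C1-O4 measures 2.80 Å (0.05).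

Where does the transition state lie? The transition state is reached at 29% of the stretch of the path in which the bonds change.

How high is it? The calculation gives a barrier of 2.2 kcal/mol at B3LYP-D3(BJ)/def2-SVP in the gas phase, in electronic energy, above the complex of the two partners. Right beside it stands a barrier of 2.8 kcal/mol at ωB97M-V/def2-TZVP//B3LYP-D3(BJ)/def2-SVP in the gas phase, in electronic energy, above the complex of the two partners.

Which of C8-C7 and C1-O4 has come further at that point? At the transition state, C8-C7 is further along than C1-O4.

And how far have the two forming bonds come by then? At the transition state the two forming bonds stand, on average, at 23% of their change in bond order; under 40% counts as early and over 60% as late, so it is early; the per cent of the stretch measures something else, the place on the way.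

Do C8-C7 and C1-O4 change together or one after the other? Along the path C1-O4 lags behind C8-C7. Along the path the bonds change in one stage. Now place each bond on the stretch for yourself: C8-C7 is half changed at 39% of the stretch of the path in which the bonds change, and C1-O4 is half changed at 63% of that stretch.

Look again at C8-C7 and C1-O4: once 100% of the stretch of the path in which the bonds change lies behind, the electronic energy at B3LYP-D3(BJ)/def2-SVP in the gas phase has come to 44.3 kcal/mol below the complex of the two partners; C8-C7 measures 1.52 Å (bond order 0.98), C1-O4 measures 1.60 Å (0.85).

At 100% of that stretch the path is not yet at its end: the energy there lies 6.9 kcal/mol above the minimum at the product end of the path. For the whole step the calculation finds a reaction energy of -51.2 kcal/mol at B3LYP-D3(BJ)/def2-SVP in the gas phase, in electronic energy, between the minima at the two ends of the path. This step's reaction energy is better taken from ωB97M-V/def2-TZVP, which on the same geometries gives -58.4 kcal/mol.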